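`c1ccc([N-:5][N+:8]#[CH:6])cc1.CCOC[C:7]#[CH:9]`

Notes to self on this one. Two bonds to make: C6-C9 and N5-C7. None is drawn as breaking. The step as drawn: `c1ccc([N-:5][N+:8]#[CH:6])cc1.CCOC[C:7]#[CH:9]>>CCOC[c:7]1[n:5](-c2ccccc2)[n:8][cH:6][cH:9]1`.

The step drawn here, read from left to right, is a 1,3-dipolar cycloaddition of a nitrile imine to an alkyne.

Reading the left side: N5 carries the phenyl ring and the minus sign, and it is bonded to N8, which carries the plus sign and a triple bond to C6, a carbon with one hydrogen. In the other partner, C7 and C9 share a triple bond; C9 is the terminal carbon with its hydrogen, and C7 carries the ethoxymethyl group. On the right, N5, N8, C6, C9 and C7 make a five-membered ring, with the phenyl ring on N5 and the ethoxymethyl group on C7. N8 stays bonded to both N5 and C6, and C7 stays bonded to C9, so each partner brings its own stretch of the ring: three atoms from one, two from the other. The ring closes through two links, C6 to C9 on one side and N5 to C7 on the other. So the terminal carbon C9 ends up on C6, and the substituted carbon C7 ends up on the nitrogen with the phenyl ring.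

Still open for me: where the transition state lies, how high it stands, and how the two new bonds share the work.

For the numbers: energies are given in electronic energy at B3LYP-D3(BJ)/def2-SVP in the gas phase and a barrier is counted from the complex of the two partners, unless something else is named. Also, by bond order is meant the Wiberg bond order in the IAO basis, by charge the IAO charge.

The atoms to watch are C6 with C9 and N5 with C7. 2% into the stretch of the path in which the bonds change, the electronic energy at B3LYP-D3(BJ)/def2-SVP in the gas phase stands at 7.5 kcal/mol above the complex of the two partners; C6-C9 is 2.57 Å long (bond order 0.09), N5-C7 is 2.69 Å long (0.06).

Where does the transition state lie? The transition state is reached at 17% of the stretch of the path in which the bonds change. Early or late, going by the bonds? Early or late is judged here by the bond orders: on average the two forming bonds have come 15% of their way at the transition state (early under 40%, late over 60%), which makes it early; the place on the way, in per cent of the stretch, is a second measure.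

How high does it stand? The climb comes out as a 9.9 kcal/mol barrier above the complex of the two partners, in electronic energy at B3LYP-D3(BJ)/def2-SVP in the gas phase. Beside that stands a 12.2 kcal/mol barrier above the complex of the two partners, in electronic energy at ωB97M-V/def2-TZVP//B3LYP-D3(BJ)/def2-SVP in the gas phase.

Do C6-C9 and N5-C7 change together or one after the other? Along the path N5-C7 lags behind C6-C9. Per bond, C6-C9 is half changed at 37% of the stretch of the path in which the bonds change, and N5-C7 is half changed at 59% of that stretch. Along the path the bonds change in one stage.

Back to C6 with C9 and N5 with C7 at the next point. 49% into the stretch of the path in which the bonds change, the electronic energy at B3LYP-D3(BJ)/def2-SVP in the gas phase stands at 16.6 kcal/mol below the complex of the two partners; C6-C9 is 1.64 Å long (bond order 0.91), N5-C7 is 2.31 Å long (0.50).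

The path goes on beyond the point at 49% of that stretch: the energy there is still 82.9 kcal/mol above the minimum at the product end of the path. The calculation gives a reaction energy of -99.5 kcal/mol between the minima at the two ends of the path, in electronic energy at B3LYP-D3(BJ)/def2-SVP in the gas phase.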